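How high is the barrier on each of the four cycloaddition paths open to `COc1ccoc1` and `C=CC(N)=O`, and what goes with it? In the labelled ring `CO[c:4]1[cH:2][cH:7]o[cH:1]1` the methoxy group sits on C4, and C4 stands next to C1, one of the two ring carbons bonded to the oxygen. The other such carbon, C7, carries hydrogen and stands next to C2, which carries hydrogen as well. In the labelled alkene `NC(=O)[CH:5]=[CH2:3]` the amide group sits on C5, and C3 is the methylene end. The diene unit runs from C1 through C4 and C2 to C7, with C1 and C7 as its ends, and the alkene offers C3 and C5 to them.

Two pairings are possible. The para pairing is `CO[c:4]1[cH:2][cH:7]o[cH:1]1.NC(=O)[CH:5]=[CH2:3]>>CO[C:4]1=[CH:2][C@H:7]2O[C@@H:1]1[CH2:3][C@H:5]2C(N)=O`: C1-C3 and C7-C5 form. The meta pairing is `CO[c:4]1[cH:2][cH:7]o[cH:1]1.NC(=O)[CH:5]=[CH2:3]>>CO[C:4]1=[CH:2][C@@H:7]2O[C@H:1]1[C@@H:5](C(N)=O)[CH2:3]2`: C7-C3 and C1-C5 form. In both, C5-C3 drops to a single bond, C2-C4 rises to a double bond, and C7-C2 and C4-C1 drop to single bonds. Each pairing has an endo and an exo path, with the same bonds changing, and on all four paths the reacting atoms form a ring of six atoms at the transition state. The endo para path leads to `COC1=C[C@H]2O[C@@H]1C[C@H]2C(N)=O`, the exo meta path to `COC1=C[C@H]2C[C@H](C(N)=O)[C@@H]1O2`, the endo meta path to `COC1=C[C@@H]2C[C@H](C(N)=O)[C@H]1O2` and the exo para path to `COC1=C[C@H]2O[C@@H]1C[C@@H]2C(N)=O`.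

The forecaster reasoned that the methoxy group on C4 would push the largest coefficient of the diene's highest occupied orbital onto C1. It reasoned that the amide carbonyl would give the far carbon C3 the largest coefficient of the alkene's empty orbital. The forecaster expected that C1 paired with C3 would be the best match, and that both para paths would lie below both meta paths. The forecaster thought that the endo approach would let the amide carbonyl overlap with the developing diene orbital, and that the exo approach would lose this. Endo should lie below exo within each pairing. The expected sequence would run endo para, exo para, endo meta, exo meta.

Unless something else is named, an energy here is an electronic energy at ωB97M-V/def2-TZVP on geometries from B3LYP-D3(BJ)/def2-SVP in the gas phase, and a barrier is counted from the separated molecules. The blind forecast that the barriers would rise in the order the endo para path, the exo para path, the endo meta path and the exo meta path does not hold: in rising order of the barrier in electronic energy above the separated molecules at ωB97M-V/def2-TZVP//B3LYP-D3(BJ)/def2-SVP in the gas phase: the endo para path, 11.8 kcal/mol; the endo meta path, 13.9 kcal/mol; the exo para path, 16.6 kcal/mol; the exo meta path, 18.3 kcal/mol.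

The endo para path is favoured over the endo meta path, of the paths computed. In the calculation, the barrier in electronic energy above the separated molecules at ωB97M-V/def2-TZVP//B3LYP-D3(BJ)/def2-SVP in the gas phase of the endo para path lies 2.1 kcal/mol below that of the endo meta path. Against the exo para path, the barrier in electronic energy above the separated molecules at ωB97M-V/def2-TZVP//B3LYP-D3(BJ)/def2-SVP in the gas phase of the endo para path lies 4.8 kcal/mol below that of the exo para path.

Next come the transition states, and for them the charges are IAO charges and the bond orders are of Wiberg's kind, in the IAO basis, at B3LYP-D3(BJ)/def2-SVP. The transition state is central in all four paths. For the para pair, C7-C5 stands at 24% of its change in bond order at the transition state of the endo para path, and C1-C3 stands at 57% of its change in bond order. C1-C3 is further along than C7-C5 at the transition state of the endo para path. For the meta pair, C7-C3 stands at 54% of its change in bond order at the transition state of the exo meta path, and C1-C5 stands at 36% of its change in bond order. Still with the meta pair, C7-C3 stands at 52% of its change in bond order at the transition state of the endo meta path, and C1-C5 stands at 34% of its change in bond order. Back on the para pair, C7-C5 stands at 32% of its change in bond order at the transition state of the exo para path, and C1-C3 stands at 52% of its change in bond order. At the transition state of the exo para path, C1-C3 is further along than C7-C5.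

The alkene carbons carry charges at these same saddle points. The optimised structures show C5 with a charge of -0.28 e at the transition state of the endo para path and C3 with a charge of -0.24 e. They also show C3 with a charge of -0.27 e at the transition state of the exo meta path and C5 with a charge of -0.23 e. Beside these stand C3 with a charge of -0.27 e at the transition state of the endo meta path and C5 with a charge of -0.23 e. Then come C5 with a charge of -0.25 e at the transition state of the exo para path and C3 with a charge of -0.26 e.

A second set of barriers stands beside the first. The calculation has a barrier of 6.8 kcal/mol in electronic energy above the separated molecules at B3LYP-D3(BJ)/def2-SVP in the gas phase on the endo para path. It also has a barrier of 15.0 kcal/mol in electronic energy above the separated molecules at B3LYP-D3(BJ)/def2-SVP in the gas phase on the exo meta path. Next comes a barrier of 9.2 kcal/mol in electronic energy above the separated molecules at B3LYP-D3(BJ)/def2-SVP in the gas phase on the endo meta path. Then comes a barrier of 13.2 kcal/mol in electronic energy above the separated molecules at B3LYP-D3(BJ)/def2-SVP in the gas phase on the exo para path.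

On the product side, in rising order of the reaction energy in electronic energy between the separate, relaxed molecules of the two sides at ωB97M-V/def2-TZVP//B3LYP-D3(BJ)/def2-SVP in the gas phase: the exo para path, -22.6 kcal/mol, and the exo meta path, -22.3 kcal/mol, about the same; the endo meta path, -21.1 kcal/mol, and the endo para path, -21.0 kcal/mol, about the same. Does the reaction energy go along with the barrier here?

Among the four paths, in every pair that differs in both, the lower barrier in electronic energy above the separated molecules at ωB97M-V/def2-TZVP//B3LYP-D3(BJ)/def2-SVP in the gas phase goes with the higher reaction energy between the separate, relaxed molecules of the two sides; in two further pairs the barrier differs though the reaction energy does not.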